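The bonds to be made and broken in this step can be read from the reaction as drawn, `[H]/N=[C:5](\C(C)=O)[C:1](=[O:3])[NH2:9]>>[O+:3]#[C-:1].[H]/N=[C:5](\C(C)=O)[NH2:9]`: C5-N9 forms, while C1-C5 and C1-N9 break. By its class are meant the steps of two public data sets, computed anew, that share its pattern of bonds formed, broken and changed in order between the same elements. The reactant is one open-chain molecule, `[H]/N=[C:5](\C(C)=O)[C:1]([NH2:9])=[O:3]`, built around two directly joined carbons, C5 and C1. C5 is an imine carbon: it carries a double bond to a nitrogen that bears one hydrogen, and a single bond to an acetyl group. C1 is the carbon of a primary amide: it bears O3 through a double bond and N9, a nitrogen with two hydrogens, through a single bond. C1-C5 is the single bond between the amide carbon and the imine carbon. The acetyl group and the imine double bond stand outside the list of bonds that change, and every hydrogen stays on its nitrogen. One reactant gives two products. C1 and O3 leave as carbon monoxide, `[C-:1]#[O+:3]`, in which C1 is bonded to O3 alone. C1-O3 is drawn as a double bond in the reactant and as a triple bond in this product, which carries a formal positive charge on O3 and a formal negative charge on C1. The other product, `[H]/N=[C:5](/[NH2:9])C(C)=O`, is an amidine: the new bond C5-N9 places the amino group on C5, beside the imine nitrogen and the acetyl group. At the saddle point, three of the four labelled atoms, C1, C5 and N9, form a ring, and C1-O3 lies outside it. Electronic energies in the gas phase, barriers from the minimum at the reactant end of the path; both levels on geometries from B3LYP-D3(BJ)/def2-SVP. The barrier of this step: 94.7 kcal/mol at B3LYP/def2-SVP; 94.2 kcal/mol at B3LYP-D3(BJ)/def2-SVP; the move, -0.5 kcal/mol. Its class, 58 steps computed alike, has a median of -0.6 kcal/mol for that change, with eight of ten from -1.3 kcal/mol to -0.1 kcal/mol: this step lies inside that span. In eight of ten or more of these steps the class's median, added to the barrier at B3LYP/def2-SVP, gave the barrier at B3LYP-D3(BJ)/def2-SVP to within 0.7 kcal/mol: on a next step of the class computed alike allow for that much. For this step too the sum came within the allowance: 94.1 kcal/mol, 0.1 kcal/mol from its barrier at B3LYP-D3(BJ)/def2-SVP; without the median added the miss is 0.5 kcal/mol; this step is itself among the 58 steps counted.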